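`C/[N:7]=[N+:3](\C)[N-:4]c1ccccc1Cl.[CH:5]#[CH:8]`

The bonds at stake are N7-C5 and N4-C8, which form, and N7-N3 and C5-C8, which are multiple on the left of `C/[N:7]=[N+:3](\C)[N-:4]c1ccccc1Cl.[CH:5]#[CH:8]>>C[N:7]1[N:3](C)[N:4](c2ccccc2Cl)[CH:8]=[CH:5]1`. The step drawn here, read from left to right, is a 1,3-dipolar cycloaddition of an azimine to an alkyne.

The azimine `C/[N:7]=[N+:3](\C)[N-:4]c1ccccc1Cl` is an open chain of three nitrogen atoms, with N3 in the middle, bonded to both N7 and N4. N7 carries a methyl group and is joined to N3 by a double bond. N3 carries a second methyl group and the formal positive charge. N4 carries the formal negative charge and an aryl group: a phenyl ring with a chlorine atom on the ring carbon next to the one bound to N4. The two ends of the chain, N7 and N4, are the atoms that take up new bonds; N3 forms no new bond of its own.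

The alkyne `[CH:5]#[CH:8]` is ethyne: C5 and C8 are joined by a triple bond, and each bears one hydrogen atom and no other group. N7 bonds to C5 at one end of the alkyne, and N4 bonds to C8 at the other. N7-N3 drops to a single bond, and C5-C8 changes from a triple to a double bond.

The product `C[N:7]1[N:3](C)[N:4](c2ccccc2Cl)[CH:8]=[CH:5]1` has a new ring of five atoms, in which three nitrogen atoms stand in a row and the two carbons are doubly bonded. It carries no formal charges as drawn. N7 and N3 each keep a methyl group, N4 keeps its aryl group, and C5 and C8 keep one hydrogen atom each.

Counted from the separated molecules: electronic energies, gas phase, geometries from B3LYP-D3(BJ)/def2-SVP throughout. From B3LYP-D3(BJ)/def2-SVP to B3LYP-D3(BJ)/def2-TZVP this step's barrier goes from 17.6 kcal/mol to 20.7 kcal/mol: by +3.1 kcal/mol. Its class, 255 steps computed alike, has a median of +5.2 kcal/mol for that change, with eight of ten from +3.7 kcal/mol to +6.3 kcal/mol: this step lies under the lower end of that span. A next step of this class computed alike: its barrier at B3LYP-D3(BJ)/def2-SVP plus the class's median, give or take 1.5 kcal/mol, is what to expect at B3LYP-D3(BJ)/def2-TZVP: it held in eight of ten or more of these steps. For this step the sum did not come within the allowance: 22.8 kcal/mol, 2.1 kcal/mol from its barrier at B3LYP-D3(BJ)/def2-TZVP.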